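Student: What happens to the atoms in this step, from the two molecules on the left to the ring on the right?

Tutor: Start with the groups at the reacting atoms in `[CH:1]#[N+:3][NH-:7].C/[CH:4]=[CH:5]/C#N>>C[C@@H:4]1[NH:7][N:3]=[CH:1][C@H:5]1C#N`: C4 bears a methyl group, C5 bears a cyano group, and C1, N7, C4 and C5 each carry one hydrogen. The step drawn here, read from left to right, is a 1,3-dipolar cycloaddition of a nitrile imine to an alkene. The nitrile imine on the left is a chain of three atoms, C1, N3 and N7, with a triple bond C1-N3, a single bond N3-N7, a formal positive charge on N3 and a formal negative charge on N7. The alkene beside it is drawn trans, with its double bond between C4 and C5. The right side is one molecule, a five-membered ring running C1, C5, C4, N7, N3. C1-C5 and N7-C4 are the new bonds, and none breaks. C5-C4 drops to a single bond, and C1-N3 drops to a double bond. The ring carries no formal charges, and C4 and C5 are drawn as defined stereocentres.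

The two levels differ in how the energy is computed, not in the structures: the geometries are those of B3LYP-D3(BJ)/def2-SVP; all energies are electronic energies in the gas phase; reaction energies are differences between the separate, relaxed molecules of the two sides. At M06-2X/def2-TZVP this step's reaction energy is -61.5 kcal/mol; at ωB97M-V/def2-TZVP it is -64.8 kcal/mol, a shift of -3.3 kcal/mol. In this class, with 323 steps counted, the median shift is -3.4 kcal/mol, with eight of ten between -4.1 kcal/mol and -2.9 kcal/mol; among those counted, this step lies inside that span. On a further step of the class, the estimate of the reaction energy at ωB97M-V/def2-TZVP is the value at M06-2X/def2-TZVP less 3.4 kcal/mol, give or take 0.7 kcal/mol (how far that span reaches from its median); the margin tells how well the one level can stand in for the other in this class, not how accurate either is. Worked on this step, -61.5 kcal/mol less 3.4 kcal/mol makes -64.9 kcal/mol, against -64.8 kcal/mol at ωB97M-V/def2-TZVP, 0.1 kcal/mol away, inside the margin.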